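Look at the two alkenes as drawn, `C/[CH:9]=[CH:3]/CC#N` and `C/[CH:9]=[CH:3]/C(OC)OC`. Each carries a methyl group on one alkene carbon, and you will see that carbon called C9. The other alkene carbon, C3, carries the group that varies: cyanomethyl in one member, dimethoxymethyl in the other. What reacts with them? The same three-atom partner, `[N-]=[N+]=O`. Write the cyanomethyl case with its atoms labelled: `[N-:8]=[N+:7]=[O:5].C/[CH:9]=[CH:3]/CC#N>>C[C@H:9]1[N:8]=[N:7][O:5][C@@H:3]1CC#N`. Read the labels and you see two bonds form, O5-C3 and N8-C9, so a ring of five atoms closes in the product.

Where does the change sit? Directly on C3, an atom that gains a bond. In one member the cyano group stands on a methylene carbon joined to C3. In the other, two methoxy groups stand on a single carbon joined to C3.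

What would you expect from the structures alone? The forecaster reasoned that both groups would withdraw electrons through the saturated carbon by comparable amounts. It expected size at C3 to separate the members. The branched dimethoxymethyl group should obstruct O5 on its approach to C3, and its oxygen lone pairs should repel that incoming oxygen. The slim cyanomethyl group should rotate out of the way. The forecaster concluded that the cyanomethyl member would have the lower barrier. The forecaster also guessed a figure for the gap.

Unless something else is named, barriers are counted from the separated molecules and given in electronic energy, in the gas phase, at ωB97M-V/def2-TZVP//B3LYP-D3(BJ)/def2-SVP. On the ordering of the two members, the blind forecast that the cyanomethyl member would have the lower barrier does not hold: the barrier in electronic energy above the separated molecules at ωB97M-V/def2-TZVP//B3LYP-D3(BJ)/def2-SVP in the gas phase for the dimethoxymethyl member, 28.4 kcal/mol, is lower than that for the cyanomethyl member, 30.2 kcal/mol. The blind forecast of 1.5 kcal/mol for the gap by which the cyanomethyl member would lie below the other, both barriers taken in electronic energy above the separated molecules at ωB97M-V/def2-TZVP//B3LYP-D3(BJ)/def2-SVP in the gas phase, came out 3.3 kcal/mol too large. Between the two members, the barrier in electronic energy above the separated molecules at ωB97M-V/def2-TZVP//B3LYP-D3(BJ)/def2-SVP in the gas phase of the dimethoxymethyl member lies 1.8 kcal/mol below that of the cyanomethyl member.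

Now the transition state, where in each member the reacting atoms form a ring. The changed group stands on C3. The bonds to ask about are O5-C3, then N8-C9 on the carbon with the methyl group. The bond orders are of Wiberg's kind, in the IAO basis, at B3LYP-D3(BJ)/def2-SVP. The two members are about the same in the O5-C3 distance, the N8-C9 distance, the mean share of their change in bond order that the two forming bonds have made and the synchronicity, all at the transition state.

Where does each step end? The reaction energy in electronic energy between the separate, relaxed molecules of the two sides at ωB97M-V/def2-TZVP//B3LYP-D3(BJ)/def2-SVP in the gas phase for the cyanomethyl member, -13.2 kcal/mol, is higher than that for the dimethoxymethyl member, -14.9 kcal/mol.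

What remains is the level that gave the geometries. Set beside the barriers you have already seen, the barrier in electronic energy above the separated molecules at B3LYP-D3(BJ)/def2-SVP in the gas phase for the cyanomethyl member, 24.8 kcal/mol, is higher than that for the dimethoxymethyl member, 23.1 kcal/mol.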